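Put yourself where the forecaster stood. It had the structures, the bonds that change, the level, the medium and the question, and it had no number from the calculation. The drawing in front of it was this one: `CC[N:3]=[N+:1]=[N-:4].Fc1cc(F)cc(C[C:7]#[CH:6])c1>>CC[n:3]1[n:1][n:4][cH:6][c:7]1Cc1cc(F)cc(F)c1`. As drawn, from left to right, this step is a 1,3-dipolar cycloaddition of an azide to an alkyne. Partner A is `CC[N:3]=[N+:1]=[N-:4]`, which bears N1, N3 and N4, and partner B is `[CH:6]#[C:7]Cc1cc(F)cc(F)c1`, which bears C6 and C7.

What can you read off these structures? N3 carries the ethyl group, N1 is the central nitrogen and N4 is the terminal one. C6 is the terminal alkyne carbon with its hydrogen, and C7 carries the methylene group that leads to the ring with two fluorines. Two bonds form, N3-C7 and N4-C6, and a five-membered ring closes. What stays hidden from anyone with only this drawing? The height of the barrier, the lengths of the new bonds at the saddle point and the look of the transition state.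

The forecaster reasoned that the alkyne has to bend and the azide has to lose its linearity before the new bonds pay anything back. It assumed that the ethyl group would do little to the frontier orbital gap. It expected the two remote fluorines to leave the orbital energies of the alkyne alone. It also expected a small extra cost from bringing the substituted nitrogen N3 up to the substituted carbon C7. The forecaster concluded that the barrier would be typical of partners without activation. The forecaster reasoned that a strongly exothermic step should keep the forming bonds long at the saddle point. It expected N4-C6 at the terminal carbon to be a little shorter than N3-C7 at the internal carbon. The forecaster concluded that the transition state would be early.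

Now turn to the calculation. What does the saddle point look like? The optimised structure carries a single imaginary frequency of 430i cm-1. Take the new bond at the substituted carbon: the calculation places N3-C7 at 2.22 Å at the transition state, and the forecast of 2.28 Å for N3-C7 came out 0.06 Å too long, which counts as a hit. At the terminal carbon you find N4-C6 at 2.13 Å, and the forecast of 2.18 Å for N4-C6 came out 0.05 Å too long, which counts as a hit. N3-C7 at the transition state, 2.22 Å, is longer than N4-C6, 2.13 Å. Where do these two bonds end up? The path closes with N3-C7 at 1.36 Å at the product end of the path and N4-C6 at 1.36 Å.

The next question needs a convention: the charges are IAO charges and the bond orders are of Wiberg's kind, in the IAO basis, at B3LYP-D3(BJ)/def2-SVP. So how far have the new bonds come? The saddle point has a bond order of 0.26 for N3-C7 at the transition state and a bond order of 0.33 for N4-C6. N3-C7 has covered 21% of the way to its product bond order, and N4-C6 has covered 24% of the way to its product bond order. The two forming bonds have made 22% of their change in bond order on average, with a synchronicity of 0.92 at the transition state. The bonds inside the partners come next: the same point has a bond order of 1.48 for N3-N1 at the transition state, a bond order of 2.08 for N1-N4 and a bond order of 2.53 for C7-C6. Along the path the bonds change in one stage. On the look of the transition state, the blind forecast that the transition state would be early holds: this is an early transition state.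

What remains is the energy. What follows is electronic energy at ωB97M-V/def2-TZVP on geometries from B3LYP-D3(BJ)/def2-SVP in the gas phase, with each barrier counted from the separated molecules, wherever nothing else is named. How far apart do the two sides of the reaction lie? The calculation gives a reaction energy of -76.9 kcal/mol in electronic energy between the separate, relaxed molecules of the two sides at ωB97M-V/def2-TZVP//B3LYP-D3(BJ)/def2-SVP in the gas phase. What does each partner pay on the way to the saddle point, and what comes back? The 18.8 kcal/mol of electronic energy to distort partner A, the 8.4 kcal/mol of electronic energy to distort partner B and the electronic interaction energy of -16.0 kcal/mol between them add up to the barrier of 11.2 kcal/mol in electronic energy above the separated molecules at B3LYP-D3(BJ)/def2-SVP in the gas phase. And the barrier itself? One set of structures, the saddle point and the minima on both sides as optimised at B3LYP-D3(BJ)/def2-SVP, gives a barrier in electronic energy above the separated molecules in the gas phase of 11.2 kcal/mol at B3LYP-D3(BJ)/def2-SVP, 10.1 kcal/mol at B3LYP-D3(BJ)/6-31G(d), 20.6 kcal/mol at M06-2X/def2-TZVP, 11.1 kcal/mol at PBE0-D3(BJ)/def2-SVP and 17.5 kcal/mol at ωB97M-V/def2-TZVP. The blind forecast of 25.5 kcal/mol for the barrier in electronic energy above the separated molecules at ωB97M-V/def2-TZVP//B3LYP-D3(BJ)/def2-SVP in the gas phase came out 8.0 kcal/mol too high.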